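Let us put the step on the board and read it from the left: `N[C@H](CNC(=O)Cc1c[nH]c2ccccc12)[C:9](=O)[O-:3].[CH3:8][Cl:1]>>N[C@H](CNC(=O)Cc1c[nH]c2ccccc12)[C:9](=O)[O:3][CH3:8].[Cl-:1]`. The forecaster pictured O3 attacking C8 from the side opposite Cl1, with chloride leaving. The drawing shows a substitution of halide by a carboxylate. On the left stand two molecules. The substrate carries a carboxylate group at C9, an amine on the carbon next to C9, an amide in the side chain and an indole ring beyond the amide. The formal negative charge sits on O3. The chloromethane has Cl1 on C8. On the right, C8 is bonded to O3 in a methyl ester, and Cl1 is chloride. O3-C8 forms, and C8-Cl1 breaks.

How high should the barrier be, seen from these structures alone? The forecaster judged a delocalised carboxylate to be a fairly weak nucleophile. It reasoned that the flexible side chain could fold so that the amide and amine hydrogens reach the carboxylate. It argued that this internal stabilisation should be strongest in the separated anion and should raise the barrier somewhat. The forecaster reasoned that the saddle point should lie above the separated partners in electronic energy. The forecaster assumed that joining two species should add an entropy penalty on top. The forecaster concluded that a free energy barrier should result from these two contributions.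

And what should the saddle point look like? The forecaster judged it fairly central or slightly early. It expected C8-Cl1 to be stretched beyond its length in the reactant. It expected O3-C8 to be clearly longer than in the ester product.

Now we turn to the calculation. Gas-phase free energy (298 K, 1 atm, low modes treated after Grimme) is meant, counted from the isolated molecules, unless noted. Both energies and geometries were produced by a neural network potential, OrbMol v2. This step carries a 15.5 kcal/mol barrier. The blind guess of 21.0 kcal/mol for the barrier lay 5.5 kcal/mol too high. For the step as a whole we note a reaction energy that comes to 9.9 kcal/mol between the isolated, relaxed molecules of the two sides. The barrier rests on a single starting conformer.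

Now we look at the transition state itself. GFN2-xTB yielded the Wiberg bond orders and the charges. At the transition state we read C8-Cl1 with a bond order of 0.53 in the transition state, O3-C8 with a bond order of 0.35 and C9-O3 with a bond order of 1.38. We look at the carbon-chlorine bond next: the reactant has C8-Cl1 measuring 1.80 Å in the path's first minimum, and the saddle point has C8-Cl1 of length 2.23 Å at the saddle. The guess of 2.14 Å for C8-Cl1 proved 0.09 Å too short. For the carbon-oxygen bond, the product has O3-C8 of length 1.44 Å at the path's product end, and the saddle point has O3-C8 at 2.05 Å in the transition structure. The forecast of 1.95 Å for O3-C8 turned out 0.10 Å too short. The potential approximates ωB97M-V with def2-TZVPD. In a polar solvent, which stabilises the halide ion, such an alkylation as a rule runs downhill; the uphill reaction energy holds for the gas phase.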